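`FC(F)(F)C[C:5](CC(F)(F)F)=[O+:9][O-:3]`

Notes on this step, for later. The central carbon C5 carries two trifluoroethyl groups, each joined through its methylene end. C5 also has a double bond to O9, which bears the formal plus charge and a single bond to the terminal O3, which bears the formal minus charge. The step as drawn is `FC(F)(F)C[C:5](CC(F)(F)F)=[O+:9][O-:3]>>FC(F)(F)C[C:5]1(CC(F)(F)F)[O:3][O:9]1`. The step drawn here, read from left to right, is a closure of a carbonyl oxide to a dioxirane. In the drawing, C5-O3 forms and C5-O9 drops to a single bond. The drawn product has a three-membered ring of one carbon and two oxygens.

What should this cost? The forecaster pictured the open form as a mixture of a zwitterion and a diradical, with positive charge on C5 and negative charge on O3. It reasoned that the price of closing would lie in bending the carbon-oxygen-oxygen angle sharply and in turning a delocalized pi system into localized single bonds. The forecaster argued that each trifluoroethyl group would pull electron density away from C5 and make the positive charge of the open form less comfortable. The barrier should then come out lower, and the closure more downhill, than for a plain dialkyl carbonyl oxide.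

Now the energies. The level is ωB97M-V/def2-TZVP//B3LYP-D3(BJ)/def2-SVP in the gas phase and the energies are given in electronic energy, unless something else is named; a barrier is counted from the reactant at its lowest located minimum. For the saddle point, the calculation finds a 21.4 kcal/mol barrier in electronic energy above the reactant at its lowest located minimum at ωB97M-V/def2-TZVP//B3LYP-D3(BJ)/def2-SVP in the gas phase. The blind forecast of 18.0 kcal/mol for the barrier in electronic energy above the reactant at its lowest located minimum at ωB97M-V/def2-TZVP//B3LYP-D3(BJ)/def2-SVP in the gas phase was 3.4 kcal/mol too low.

Next, the other kinds of energy for the same saddle point. Zero-point energy is the energy of vibration that every molecule keeps even in its lowest state. With that term included, the step has a 20.5 kcal/mol barrier in electronic energy with zero-point energy above the reactant at its lowest located minimum at ωB97M-V/def2-TZVP//B3LYP-D3(BJ)/def2-SVP in the gas phase. Going from electronic energy to electronic energy with zero-point energy at B3LYP-D3(BJ)/def2-SVP in the gas phase moves the barrier, counted from the reactant at its lowest located minimum, by 0.9 kcal/mol, which counts as about the same. Enthalpy comes next, with a 20.3 kcal/mol barrier in enthalpy above the reactant at its lowest located minimum at ωB97M-V/def2-TZVP//B3LYP-D3(BJ)/def2-SVP in the gas phase. Going from electronic energy to enthalpy at B3LYP-D3(BJ)/def2-SVP in the gas phase lowers the barrier, counted from the reactant at its lowest located minimum, by 1.1 kcal/mol. The harmonic free energy gives a 20.6 kcal/mol barrier in free energy (harmonic, 1 atm) above the reactant at its lowest located minimum at ωB97M-V/def2-TZVP//B3LYP-D3(BJ)/def2-SVP in the gas phase. Going from electronic energy to free energy (harmonic, 1 atm) at B3LYP-D3(BJ)/def2-SVP in the gas phase moves the barrier, counted from the reactant at its lowest located minimum, by 0.8 kcal/mol, which counts as about the same. The low-mode treatment gives a 20.6 kcal/mol barrier in free energy (low modes after Grimme, 1 atm) above the reactant at its lowest located minimum at ωB97M-V/def2-TZVP//B3LYP-D3(BJ)/def2-SVP in the gas phase. The other standard state, with harmonic modes, gives a 20.6 kcal/mol barrier in free energy (harmonic, 1 M) above the reactant at its lowest located minimum at ωB97M-V/def2-TZVP//B3LYP-D3(BJ)/def2-SVP in the gas phase. Both changes at once give a 20.6 kcal/mol barrier in free energy (low modes after Grimme, 1 M) above the reactant at its lowest located minimum at ωB97M-V/def2-TZVP//B3LYP-D3(BJ)/def2-SVP in the gas phase.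

Last, where the step leads. The step has a reaction energy in electronic energy between the minima at the two ends of the path at ωB97M-V/def2-TZVP//B3LYP-D3(BJ)/def2-SVP in the gas phase that comes to -27.4 kcal/mol. The path also has a reaction energy in electronic energy between the minima at the two ends of the path at B3LYP-D3(BJ)/def2-SVP in the gas phase that comes to -21.8 kcal/mol. Then comes a reaction energy in electronic energy between the separate, relaxed molecules of the two sides at ωB97M-V/def2-TZVP//B3LYP-D3(BJ)/def2-SVP in the gas phase that comes to -27.3 kcal/mol. The blind forecast of -22.0 kcal/mol for the reaction energy in electronic energy between the separate, relaxed molecules of the two sides at ωB97M-V/def2-TZVP//B3LYP-D3(BJ)/def2-SVP in the gas phase was 5.3 kcal/mol too high.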